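`CCS/[CH:8]=[CH:4]/[CH:6]=[CH2:7].C[N:1]=[O:5]>>CCS[C@@H:8]1[CH:4]=[CH:6][CH2:7][N:1](C)[O:5]1`

`[CH2:7]=[CH:6][CH:4]=[CH2:8].C[N:1]=[O:5]>>C[N:1]1[CH2:7][CH:6]=[CH:4][CH2:8][O:5]1`

Read from left to right, both reactions drawn here are of one class: each is a hetero-Diels-Alder reaction of a diene with a heterodienophile.

The ethylthio member and the hydrogen member share one partner: nitrosomethane, with a methyl group on N1 and a double bond between N1 and O5. The other partner in each is an open chain of four carbons, C7, C6, C4 and C8, drawn with double bonds at C7-C6 and C4-C8 and a single bond at C6-C4. In both members two bonds form, C7-N1 at one end of the chain and C8-O5 at the other, and no bond breaks. N1-O5, C7-C6 and C4-C8 each drop to a single bond, and C6-C4 rises to a double bond. The one group that is changed stands on C8, an atom that gains a bond: the ethylthio member carries an ethylthio group there, attached through its sulfur atom, and the hydrogen member carries a hydrogen atom. Each product is a six-membered ring of N1, O5, C8, C4, C6 and C7, with the methyl group on N1 and a double bond at C6-C4. In the ethylthio member's product, C8 is a stereocentre, drawn as one configuration; in the hydrogen member's product, C8 is a methylene carbon.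

The level B3LYP-D3(BJ)/def2-SVP and the gas phase apply to every barrier here; both members' barriers are counted from the separated molecules; each structure is optimised at B3LYP-D3(BJ)/def2-SVP, and the harmonic frequencies are computed on it at the same level; at 1.0 kcal/mol or less a gap counts as too close to call; 298.15 K and 1 atm, ideal gas, are the conditions of the free energies; the free energy, unlike the electronic energy, counts that two separate molecules give up free motion to reach one saddle point. The members are compared by their exo transition states, and the endo ones are left out. The barriers in electronic energy are 7.9 kcal/mol for the ethylthio member and 11.6 kcal/mol for the hydrogen member: the two lie 3.7 kcal/mol apart, and the ethylthio member has the lower barrier. In free energy, the ethylthio member has a barrier of 24.2 kcal/mol and the hydrogen member one of 26.2 kcal/mol; the gap is 2.0 kcal/mol, and the lower barrier is the ethylthio member's. Between electronic energy and free energy the two barriers move by +16.3 kcal/mol (the ethylthio member) and +14.6 kcal/mol (the hydrogen member); taken as the hydrogen member's barrier less the ethylthio member's, the gap is +3.7 kcal/mol in electronic energy and +2.0 kcal/mol in free energy, a move of 1.7 kcal/mol. For the 509 pairs counted in this class, which 516 reactions make up, barriers move by 15.2 kcal/mol in the median, gaps by 0.4 kcal/mol, each taken without its sign; in eight of ten pairs the gap moves by 0.7 kcal/mol at most; the order that is called in electronic energy, in 357 pairs, stands in free energy in 325, is turned round in none and is too close to call in 32; this pair is one of those counted. If a further pair of this class is in question, carry the gap over from electronic energy to free energy unchanged and allow 0.7 kcal/mol, which covers eight cases of ten; against a gap's 0.4 kcal/mol, a barrier's own median move is 15.2 kcal/mol: twice as much or more; what is counted is what the change of the kind of energy does to a pair's gap, not the error of the harmonic treatment. Here the gap moves by 1.7 kcal/mol, which is beyond the allowance of 0.7 kcal/mol; the order of the two holds, with the ethylthio member the lower in electronic energy as in free energy.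

How often such an estimate holds was counted on some computed cases of the class; for further cases it may hold less often.

B3LYP-D3(BJ)/def2-SVP puts the electronic barriers too low: on the same geometries ωB97M-V/def2-TZVP gives 18.9 kcal/mol for the ethylthio member and 21.9 kcal/mol for the hydrogen member.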